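Note to self: start with the bonds that have to be made and broken, by atom label, and read them off the step as drawn: `C[C:8](c1cccc(F)c1)=[CH2:9].C[C:10](=[O:6])[O:5][OH:7]>>C[C@:8]1(c2cccc(F)c2)[CH2:9][O:7]1.C[C:10]([OH:6])=[O:5]`.

The step drawn here, read from left to right, is an epoxidation of an alkene by a peracid (the Prilezhaev reaction).

Three bonds are new on the product side: C9-O7, C8-O7 and H7-O6. Two are gone from the reactant side: O7-H7 and O7-O5. C9-C8 stays as a bond but drops to a single bond. O5-C10 rises to a double bond, and C10-O6 drops to a single bond.

Now the molecules. The alkene is `[CH2:9]=[C:8](C)c1cccc(F)c1`, with its double bond between C8 and C9. C9 is the methylene end. C8 is the substituted end and carries a methyl group and a fluorophenyl ring, with the fluorine meta to the ring carbon attached to C8. The peracid is peracetic acid, `C[C:10](=[O:6])[O:5][OH:7]`. Its chain runs from C10 through O5 to O7, with H7 on O7 at the far end and O6 as the carbonyl oxygen on C10.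

The product side has two molecules as well. One is the epoxide `C[C@:8]1(c2cccc(F)c2)[CH2:9][O:7]1`, with a three-membered ring of two carbons and one oxygen. O7 is the ring oxygen, taken from the peracid, and C8 is drawn as a stereocentre with one definite configuration. The other is acetic acid, `C[C:10](=[O:5])[OH:6]`, in which the former H7 now sits on O6 and O5 is the carbonyl oxygen.

The two reaction energies told here are taken between the separate, relaxed molecules of the two sides, as the product side's energy less the reactant side's; the class is one in which two molecules become two others; energies, geometries and harmonic frequencies alike come from B3LYP-D3(BJ)/def2-SVP, gas phase; 298.15 K, every species an ideal gas at 1 atm.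

This step's reaction energy: -48.4 kcal/mol in electronic energy, -46.9 kcal/mol in free energy; the correction is +1.5 kcal/mol.

By itself the entropy term is +0.6 kcal/mol: no molecule is gained or lost, so little free motion is traded for vibration or back; the remaining +0.9 kcal/mol of the correction comes from zero-point energy and thermal enthalpy.

Across all classes, over 2,071 computed steps in which two molecules become two others (none larger than 23 non-hydrogen atoms), the middle one of the corrections is +1.9 kcal/mol; four in five stay between +0.1 kcal/mol and +3.7 kcal/mol; where no class is known, add 1.9 kcal/mol to the electronic reaction energy and keep a margin of 1.8 kcal/mol. A step run backwards has the opposite correction, though, so that estimate holds only for steps like those counted.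

In this one class 503 steps are counted: median correction +1.9 kcal/mol, four fifths of them between +1.4 kcal/mol and +2.4 kcal/mol; the step told here stands inside that range.

The class's rule gives a further step's reaction energy in free energy as its electronic reaction energy plus 1.9 kcal/mol, give or take 0.5 kcal/mol, as far as that range reaches from the median; the margins told here describe the correction's spread, not the reaction energy's accuracy.

On this step the coarser rule gives -46.5 kcal/mol against -46.9 kcal/mol computed: 0.4 kcal/mol apart, inside the coarser rule's margin of 1.8 kcal/mol.

The class's rule, worked likewise: -48.4 kcal/mol plus 1.9 kcal/mol gives -46.5 kcal/mol, 0.4 kcal/mol from the computed -46.9 kcal/mol, inside the class's margin of 0.5 kcal/mol; of the two rules neither lands nearer.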